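`C[C:6]#[N+:4][CH-:7][C:1](C1CCCC1)=[CH2:2]`

C6 bears a methyl group, C1 bears a cyclopentyl group, C7 bears one hydrogen, and C2, a methylene end, bears two hydrogens. The reaction as drawn is `C[C:6]#[N+:4][CH-:7][C:1](C1CCCC1)=[CH2:2]>>C[C:6]1=[N:4][CH:7]=[C:1](C2CCCC2)[CH2:2]1`. As drawn, from left to right, this step is a 1,5-electrocyclisation of a C-vinyl nitrile ylide. The reactant `[CH2:2]=[C:1]([CH-:7][N+:4]#[C:6]C)C1CCCC1` is an open chain of five reacting atoms, linked in the sequence C6, N4, C7, C1, C2. C6 is triply bonded to N4, a nitrogen with a formal positive charge and two neighbours, C6 and C7. C7 carries the formal negative charge and is singly bonded to both N4 and C1. C1 is doubly bonded to C2, and the chain therefore ends in a carbon-carbon double bond with the cyclopentyl group on its inner carbon. The two ends of the chain, C6 and C2, are not bonded to each other in the reactant. Neither the methyl group nor the cyclopentyl ring has a bond among those that change. One bond forms, C6-C2, between the carbon that bears the methyl group and the methylene end, and no bond breaks. The C6-N4 bond drops from a triple to a double bond, the C1-C2 bond drops to a single bond, and the C7-C1 bond rises to a double bond. The C7-N4 bond is drawn single on both sides. The product `C[C:6]1=[N:4][CH:7]=[C:1](C2CCCC2)[CH2:2]1` is neutral and holds a new five-membered ring, closed by C6-C2, with C2 now a ring methylene. Counted from the reactant at its lowest located minimum: electronic energies, gas phase, geometries from B3LYP-D3(BJ)/def2-SVP throughout. 14.2 kcal/mol at B3LYP-D3(BJ)/def2-SVP, 13.3 kcal/mol at B3LYP-D3(BJ)/def2-TZVP: this step's barrier moves by -0.9 kcal/mol between the two. Among the 39 steps of its class computed alike the median move is -0.7 kcal/mol; between -1.1 kcal/mol and -0.5 kcal/mol lie eight of ten: this step lies inside that span. Add the class's median to a barrier at B3LYP-D3(BJ)/def2-SVP: in eight of ten or more of these steps the sum lay within 0.4 kcal/mol of the barrier at B3LYP-D3(BJ)/def2-TZVP; on a next step of the class allow for as much. This step's own sum, 13.5 kcal/mol, misses its barrier at B3LYP-D3(BJ)/def2-TZVP by 0.2 kcal/mol: within the allowance; taken as it is, the barrier at B3LYP-D3(BJ)/def2-SVP misses that at B3LYP-D3(BJ)/def2-TZVP by 0.9 kcal/mol; this step is one of the 39 steps counted.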